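The bonds to be made and broken carry their atom labels in the reaction as drawn, `C[N+:6](C)([C@@H:1](c1ccc(Br)cc1)[CH:7]=[CH2:2])[O-:3]>>C[N:6](C)[O:3][CH2:2]/[CH:7]=[CH:1]/c1ccc(Br)cc1`: C2-O3 is the new bond, and C1-N6 is lost. As drawn, from left to right, this step is a [2,3]-Meisenheimer rearrangement of an allylic amine oxide. The left side is one molecule with formal charges on two neighbouring atoms: N6 is positive and O3, bound to it, is negative. N6 also bears two methyl groups. C1 is a drawn stereocentre carrying a hydrogen, a para-bromophenyl group and a vinyl group, whose inner carbon is C7 and whose methylene end is C2. Read along the bonds, O3, N6, C1, C7 and C2 make an open chain of five atoms, and C2-O3 links the two ends of that chain. The right side is again one molecule, and its drawing has no formal charges: N6 is a neutral nitrogen, with O3 standing between it and C2. C2-C7 drops to a single bond, which leaves C2 a methylene group. C7-C1 rises to a double bond, drawn trans, with C2 and the para-bromophenyl group on opposite sides. C1 is an alkene carbon on this side and no longer a stereocentre. Both reaction energies are taken between the reactant and the product, each at its lowest located minimum, the reactant side's energy being taken off the product side's; throughout this class one molecule becomes another; a single level serves throughout, B3LYP-D3(BJ)/def2-SVP in the gas phase, for geometries and harmonic frequencies too. This step's reaction energy is -18.4 kcal/mol in electronic energy and -18.5 kcal/mol with zero-point energy: a correction of -0.1 kcal/mol. With the count of molecules unchanged no vibration is won from free motion or lost to it; each vibration holds zero-point energy even at absolute zero, and the correction comes from how stiff the vibrations are on either side. Class aside, over 14,077 computed steps in which one molecule becomes another, none larger than 26 non-hydrogen atoms, the median correction is 0.0 kcal/mol, four in five from -0.9 kcal/mol to +1.8 kcal/mol; a step of an unknown class can go by its electronic reaction energy alone, give or take 1.8 kcal/mol. Set apart as this class, 33 counted steps show a median correction of -0.7 kcal/mol, with -1.0 kcal/mol to -0.1 kcal/mol for four in five; this step's own correction lies at the upper end of that range. The reaction energy with zero-point energy of a further step of this class is estimated by its electronic reaction energy less 0.7 kcal/mol, the margin being 0.6 kcal/mol (how far that range reaches from its median); neither margin says how accurate a reaction energy is at this level: each measures the spread of the correction. Worked on this step, the rule by the count of molecules keeps -18.4 kcal/mol; computed: -18.5 kcal/mol; 0.1 kcal/mol apart, inside the count's margin of 1.8 kcal/mol. With the class's median instead, -18.4 kcal/mol less 0.7 kcal/mol makes -19.1 kcal/mol, 0.6 kcal/mol away from the computed -18.5 kcal/mol, inside the class's margin of 0.6 kcal/mol; the nearer estimate is the coarser one.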